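A sceptic starts with the drawing, because nothing else can be trusted yet: `C[C:7](C)=[O+:6][O-:1].N#Cc1ccc(C[SH:5])cc1>>C[C:7](C)([O:6][OH:1])[S:5]Cc1ccc(C#N)cc1`. Two methyl groups sit on C7, and C7 is double-bonded to O6, which carries the formal positive charge. O6 is joined to O1, which carries the formal negative charge. On the other side, S5 holds H5 and a methylene group, and that methylene group leads to a benzene ring with a cyano group in the para position.

The step drawn here, read from left to right, is an addition of the S-H bond of a single thiol molecule across a carbonyl oxide, computed in the gas phase. For the names used from here on, partner A is `C[C:7](C)=[O+:6][O-:1]`, which bears O1, O6 and C7, and partner B is `N#Cc1ccc(C[SH:5])cc1`, which bears S5 and H5.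

The bookkeeping can be done by eye. C7-S5 forms, O1-H5 forms, S5-H5 breaks, and C7-O6 drops to a single bond. That makes two new bonds and one lost bond. The drawing gives no timing for any of this. How far apart are the reacting atoms at the saddle point? Does H5 leave S5 as it arrives at O1? Which partner gives up electrons, and what does the bending of each partner cost?

Take the geometry to begin with. The optimised saddle point has C7-S5 at 2.79 Å and O1-H5 at 1.31 Å and S5-H5 at 1.59 Å at the transition state. A length needs a reference, and for reference the ends of the path have S5-H5 at 1.38 Å at the reactant end of the path, C7-S5 at 1.87 Å at the product end of the path and O1-H5 at 0.98 Å.

Lengths alone leave a question open, and a second measure is needed. The charges are IAO charges and the bond orders are of Wiberg's kind, in the IAO basis, at B3LYP-D3(BJ)/def2-SVP. In those terms, C7-S5 has made 22% of its change in bond order at the transition state, O1-H5 has made 39% of its change in bond order, and S5-H5 has made 36% of its change in bond order.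

What about the two bonds at H5, taken as a pair? Along the path O1-H5 and S5-H5 change together, and at the transition state, O1-H5 and S5-H5 are about equally far along.

Where does the saddle point lie between the two ends? The three forming and breaking bonds have made 32% of their change in bond order on average at the transition state, and the transition state is early. How even is the change across the bonds? The path has a synchronicity of 0.84 at the transition state, and along the path the bonds change in one stage.

Now the electrons. Partner A has given up 0.12 e of charge at the transition state, and partner B has taken up 0.12 e of charge at the transition state. One atom can be checked on its own: the sulfur shows a charge of -0.12 e on S5 at the reactant end of the path and a charge of -0.24 e on S5 at the transition state.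

Costs come next, and these need a stated convention. Here the level is ωB97X-D/def2-SVP//B3LYP-D3(BJ)/def2-SVP in the gas phase, energies are told in electronic energy and a barrier is measured from the separated molecules, save where something else is named. What does it take to bend each partner into its shape at the saddle point? The electronic distortion energy of partner B at B3LYP-D3(BJ)/def2-SVP in the gas phase, 11.8 kcal/mol, is larger than that of partner A, 9.7 kcal/mol. Against that cost stands an electronic interaction energy of -29.6 kcal/mol between the two distorted partners at the transition state at B3LYP-D3(BJ)/def2-SVP in the gas phase.

Where does the saddle point lie in energy? The calculation gives a barrier of -5.4 kcal/mol at ωB97X-D/def2-SVP//B3LYP-D3(BJ)/def2-SVP in the gas phase, in electronic energy, above the separated molecules. The second reference point yields a barrier of 8.2 kcal/mol at ωB97X-D/def2-SVP//B3LYP-D3(BJ)/def2-SVP in the gas phase, in electronic energy, above the complex of the two partners. One caution: in a basis of this size each partner borrows the other's basis functions once the two are close, which lowers the complex and the transition state by a few kcal/mol against the separated molecules (basis-set superposition). The minus sign means that the saddle point lies below the separated molecules, which first bind to a complex 13.6 kcal/mol below them.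

One question remains: where does the step end? The path closes with a reaction energy of -43.6 kcal/mol at ωB97X-D/def2-SVP//B3LYP-D3(BJ)/def2-SVP in the gas phase, in electronic energy, between the separate, relaxed molecules of the two sides.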